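The reactant `C=[C:9]=[N:7][C:2](=C)[C:5](C)(C)[CH3:6]` carries a tert-butyl group on C2. C2 also bears a terminal methylene group and is bonded to N7. On the other side of N7 stands C9, the middle carbon of a cumulated chain that ends in a further methylene group. C5 is the quaternary carbon of the tert-butyl group, and C6 is one of its three methyl carbons, with H6 attached.

Which bonds must change to reach `[CH2:6]=[C:5](C)C` and `C=[C:2]=[N:7][CH:9]=C`? C9-H6 forms, while C6-H6 breaks and C5-C2 breaks. C5-C6 rises to a double bond, N7-C2 rises to a double bond, and C9-N7 drops to a single bond. The reacting atoms H6, C6, C5, C2, N7 and C9 form a ring of six atoms at the transition state.

What would one expect from the drawing alone? The forecaster reasoned that six electrons move in a closed loop, so it expected a single passage with no intermediate. It expected the hydrogen to be pulled off the methyl carbon as the opening event, with the new bond to the cumulated carbon growing as the old one gives way. The forecaster thought that the substituted carbon and the cumulated acceptor should ease the fragmentation, but it argued that taking a hydrogen from a plain methyl group should still demand a good deal of stretching. The forecaster judged that the cost of fragmentation and the gain in the new double bonds would balance, so the saddle point should lie midway.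

Two conventions are needed for the walk along the path. For the energies, barriers are counted from the minimum at the reactant end of the path; unless something else is named they are given in electronic energy, in the gas phase, at B3LYP-D3(BJ)/def2-SVP. For the bonds, bond orders are Wiberg bond orders in the IAO basis and charges are IAO charges.

Where do the three atoms pairs that are made or unmade stand at the reactant end of the stretch? In the calculation, at 2% of the stretch of the path in which the bonds change the electronic energy at B3LYP-D3(BJ)/def2-SVP in the gas phase is 19.4 kcal/mol above the minimum at the reactant end of the path, with C9-H6 at 1.87 Å (bond order 0.05), C6-H6 at 1.09 Å (0.92), C5-C2 at 1.65 Å (0.91).

The place to look next is the top of the profile, where H6 lies between its two carbons and C5 is parting from C2. The computed path shows that at 49% of that stretch the energy is 58.6 kcal/mol, with C9-H6 at 1.21 Å (bond order 0.61), C6-H6 at 1.50 Å (0.31), C5-C2 at 2.13 Å (0.39).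

How high is the top itself? The path's own level yields a barrier of 58.7 kcal/mol in electronic energy above the minimum at the reactant end of the path at B3LYP-D3(BJ)/def2-SVP in the gas phase. A single-point energy on the same geometry gives a barrier of 68.5 kcal/mol in electronic energy above the minimum at the reactant end of the path at ωB97M-V/def2-TZVP//B3LYP-D3(BJ)/def2-SVP in the gas phase. On the height, the blind forecast of 41.0 kcal/mol for the barrier in electronic energy above the minimum at the reactant end of the path at B3LYP-D3(BJ)/def2-SVP in the gas phase lies 17.7 kcal/mol under the calculated value.

Where on the path does the saddle point lie? The transition state comes at 48% of the stretch of the path in which the bonds change. As to its character, the blind forecast that the transition state would be central does not hold: judged by how far the bond changes have come, the transition state is late.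

Does the hydrogen leave C6 and reach C9 in any sequence? At the transition state, C6-H6 and C9-H6 are about equally far along. Concerning the sequence, the blind forecast that C6-H6 would change before C9-H6 along the path stays open: the calculation does not settle it.

Is there any pause on the way? The forecast that the path would run in one stage holds: along the path the bonds change in one stage.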